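At the reactant end of the path, before any bond has started to change, the reaction stands as drawn: `C[C:7](CF)=[O+:2][BH3-:6]>>C[C@H:7](CF)[O:2][BH2:6]`. The step drawn here, read from left to right, is a hydride shift from boron to carbon in the Lewis adduct of a borane and a carbonyl compound. The left side is one molecule, `[BH3-][O+]=C(C)CF`, and the right side is one molecule, `BO[C@H](C)CF`; nothing enters or leaves in this step.

In the reactant, O2 has two neighbours: C7, joined by a double bond, and B6, joined by a single bond. O2 carries the formal positive charge and B6 the formal negative charge. B6 has four neighbours: O2, H6 and two other hydrogens. Of these three hydrogens, H6 alone moves, and the other two stay on boron through the step. C7 is the carbonyl carbon and has three neighbours: O2, a methyl group and a fluoromethyl group. The fluorine stands on the methylene carbon of that group, and this carbon is bonded directly to C7. The methyl group on C7 bears hydrogens alone.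

Going from left to right, H6-C7 forms, a new bond to the carbonyl carbon. B6-H6 breaks. C7-O2 drops to a single bond. B6-O2 is drawn as a single bond on both sides of the arrow. H6 thus moves from one neighbour of O2 to the other: it begins on B6 and ends on C7, and these two atoms remain linked through O2. The carbon-fluorine bond and the bonds of the methyl group stay as drawn.

In the product, C7 has four different neighbours: the former H6, O2, the methyl group and the fluoromethyl group. It is drawn with a defined configuration. O2 has two single bonds, one to C7 and one to B6, and carries no formal charge. B6 has three neighbours, O2 and two hydrogens, and carries no formal charge either. The pair of formal charges on the left has gone, and both sides are neutral overall.

Counted from the minimum at the reactant end of the path, the energies are electronic, at B3LYP-D3(BJ)/def2-SVP in the gas phase; how far a bond has come is measured by the share made of its change in Wiberg bond order from end to end of the path. The step has a barrier of 15.0 kcal/mol and a reaction energy of -35.9 kcal/mol. The saddle point in numbers: H6-C7 2.13 Å (bond order 0.04) and B6-H6 1.23 Å (bond order 0.90). On the mean the two forming and breaking bonds have come 4% of their way at the saddle point; the 180 steps of its class computed alike show a median of 11%, eight of ten between 4% and 14%: this step lies at the lower edge of that span, within a point of its end. Cut in two at their median reaction energy, -37.6 kcal/mol, these steps part so: the more downhill half has its saddle points at a median of 12%, the other half at 9%: 3 points apart, the more downhill half the further along, but step by step the tie is weak (a correlation of -0.23 between reaction energy and progress; short of -0.50): in this class the two halves do not part clearly; this step is of the less downhill half. Taken class by class, 154 classes computed alike: the classes' saddle points lie at a median of 26% in the third with the most downhill median reaction energies (-108.0 kcal/mol to -35.0 kcal/mol), 39% in the middle third, 51% in the third at the uphill end (-10.0 kcal/mol to +38.3 kcal/mol); this step's class, at -37.6 kcal/mol, belongs to the first third; for related steps textbooks know this direction, the more downhill the earlier the saddle point, as the Hammond postulate; inside this step's own class, as said, the halves do not show it. Within 7 points of the median of this step's class: there lie eight of ten or more of its steps, and so much a next step of the class has to allow for.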